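Note to self, start from the drawing: `C1CCC([C:4]2=[CH:5][CH2:1]O[CH2:6]2)C1>>C1CCC([c:4]2[cH:5][cH:1]o[cH:6]2)C1.[H][H]`. A cyclopentyl group sits on C4, one of the two alkene carbons of the reactant, and C5, the other alkene carbon, carries a single hydrogen. The ring of the reactant has five members, four carbons and one oxygen. Walking round it from C4 gives C5, C1, the oxygen, C6, and back to C4. The oxygen is bonded to C1 and C6, so both of these are methylene carbons next to oxygen. Each carries one named hydrogen, H1 on C1 and H6 on C6, plus one unnamed hydrogen. The two methylene carbons differ in their neighbours: C6 is attached to C4, the carbon with the cyclopentyl group, and C1 is attached to C5, the carbon with the hydrogen. The cyclopentyl ring carries no labels, and no bond inside it changes.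

What has to change? The right-hand side holds a hydrogen molecule and a furan ring with the cyclopentyl group still on C4. H6 and H1 start on different carbons, with the oxygen between those carbons, and they end up bonded to each other. So H6-H1 forms, and C1-H1 and H6-C6 break. The ring keeps all five of its atoms, and C1 and C6 each keep their unnamed hydrogen. In the product ring as written with localised double bonds, C6-C4 rises to a double bond, C5-C1 rises to a double bond, and C4-C5 drops to a single bond. Tally: two bonds break, one forms, three change order, all in the same step.

Each number in a solvent rests on single points at the gas-phase geometries, in electronic energy at B3LYP-D3(BJ)/def2-SVP, and is set against the gas phase; the barrier is counted from the minimum at the reactant end of the path; up to 0.5 kcal/mol counts as about the same. For this step the calculation finds a barrier of 51.5 kcal/mol in the gas phase. The reactant end of this path is the ring with its one drawn double bond at C4-C5. Acetonitrile raises the barrier by 0.1 kcal/mol in the conductor-like model and raises it by 0.1 kcal/mol in SMD: both count as about the same as in the gas phase. Toluene raises the barrier by 0.1 kcal/mol in the conductor-like model and raises it by 0.3 kcal/mol in SMD: both count as about the same as in the gas phase. In the conductor-like model the barrier comes out about the same in acetonitrile and in toluene: 0.0 kcal/mol apart. By charge is meant the IAO charge. The named atoms are C1, C4, C5 and C6 of the ring and the hydrogens H6 and H1: at them H6-H1 forms, H6-C6 and C1-H1 break, C6-C4 and C5-C1 rise to double bonds, and C4-C5 drops to a single bond. The named atoms bear 0.25 e less charge, whatever its sign, at the transition state than at the reactant end of the path. Take 100 steps computed alike whose named atoms bear over 0.10 e less charge, signs aside, at the transition state: acetonitrile in the conductor-like model lowers the barrier in 31 of them, leaves it about the same in 36 and raises it in 33; this step is among the 36 with about the same barrier; in SMD acetonitrile leaves this step's barrier about the same.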